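The bonds to make and break, named by label, all sit in this reaction: `[H]/N=[CH:4]/[C:1](C)(C)[C:9](C)=O>>C[C:1](C)=[C:4]=N.C[CH:9]=O`. What changes in this step is this: a carbon-hydrogen bond forms, a carbon-carbon bond breaks, a carbon-hydrogen bond breaks and a carbon-carbon single bond becomes a double bond; the class of this step holds steps that start from one molecule, taken from two public data sets and computed anew, that share one pattern of such changes with it. For the class it counts which bonds change and which of them share an atom, nothing else in the molecule; no member has more than 10 non-hydrogen atoms. The reactant is one open-chain molecule holding an imine and a ketone. C4 is the imine carbon: it carries H4, a double bond to a nitrogen that bears its own hydrogen, and a single bond to C1. C1 is a quaternary carbon, with two methyl groups, C4 and C9 on it. C9 is the ketone carbon, with a methyl group and a double bond to oxygen besides its bond to C1. C4 and C9 are joined through C1 alone, and H4 stands on C4. Making C9-H4 takes H4 off C4 and across to C9, so C4-H4 breaks. C1-C9 breaks in the same step, and the one molecule comes apart into two. At the saddle point the reacting atoms C1, C4, H4 and C9 form a ring of four atoms. C1-C4 rises to a double bond, giving a ketenimine in which C4 has lost its hydrogen and carries two double bonds, one to C1 and one to nitrogen. The second product is acetaldehyde, where C9 bears the former H4 in place of C1.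

Electronic energies in the gas phase, barriers from the minimum at the reactant end of the path; both levels on geometries from B3LYP-D3(BJ)/def2-SVP. +0.4 kcal/mol: by so much this step's barrier moves from B3LYP/def2-SVP, 77.6 kcal/mol, to B3LYP-D3(BJ)/def2-SVP, 78.0 kcal/mol. Of its class 309 steps are computed alike: for them that move has a median of -0.2 kcal/mol, and eight of ten lie between -0.6 kcal/mol and +0.3 kcal/mol: this step lies over the upper end of that span. The class's median move is small, -0.2 kcal/mol, so it is the allowance that counts; the barrier at B3LYP-D3(BJ)/def2-SVP of a next step computed alike is estimated by its barrier at B3LYP/def2-SVP with the class's median added, give or take 0.5 kcal/mol: it held in eight of ten or more of these steps. Taken as it is, this step's barrier at B3LYP/def2-SVP misses the one at B3LYP-D3(BJ)/def2-SVP by 0.4 kcal/mol; once the median is added the distance is 0.6 kcal/mol (the sum: 77.4 kcal/mol): outside the allowance; here the barrier at B3LYP/def2-SVP taken as it is lies nearer than the sum. This step is one of the 309 steps counted.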